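The question is what happens at the labelled atoms in the step `c1ccc(-[c:7]2[n:3][n:2][cH:6][n:5][n:10]2)nc1.C[C:4]#[CH:9]>>C[C:4]1=[CH:9][C@@:7]2(c3ccccn3)[N:3]=[N:2][C@@H:6]1[N:5]=[N:10]2`, and where this step stands in its class.

On the azine, C7 carries a pyridine ring, bonded through the pyridine carbon next to the pyridine nitrogen, and its neighbours in the central ring are N3 and N10. C6, the other carbon of that ring, carries a hydrogen atom, and its neighbours are N2 and N5. On the alkyne, C4 carries a methyl group and C9 a hydrogen atom. As drawn, from left to right, this step is a Diels-Alder reaction of an azine with an alkyne.

The azine is a tetrazine with a pyridine substituent: its central ring has six atoms, four of them nitrogen, in two adjacent pairs. The alkyne is propyne. The product is a single bicyclic molecule that holds every atom of both reactants. Two bonds form, C7-C9 and C6-C4: the carbon with the pyridine ring joins the alkyne carbon with the hydrogen atom, and the ring carbon with the hydrogen atom joins the alkyne carbon with the methyl group. None of the drawn connections between atoms is gone. C7 and C6 are the bridgeheads of the product, linked by three bridges of two atoms each: C9 and C4, N3 and N2, N10 and N5. The C9-C4 bond is triple in the alkyne and double in the product. Each of C7-N3, C7-N10, N2-C6 and N5-C6 drops to a single bond. Each of N3-N2 and N10-N5 rises to a double bond.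

Both levels are run on one set of geometries, from B3LYP-D3(BJ)/def2-SVP; a reaction energy is the difference between the separate, relaxed molecules of the two sides; the energies are electronic, in the gas phase. From M06-2X/def2-TZVP to ωB97M-V/def2-TZVP this step's reaction energy goes from -37.9 kcal/mol to -41.3 kcal/mol, a shift of -3.4 kcal/mol. In this class, with 182 steps counted, the same change of level shifts the reaction energy by -3.1 kcal/mol in the median, by -4.0 kcal/mol to -2.2 kcal/mol in eight of ten; among those counted, this step lies inside that span. With a further step of this class in hand, take 3.1 kcal/mol off its reaction energy at M06-2X/def2-TZVP to estimate the one at ωB97M-V/def2-TZVP, with a margin of 0.9 kcal/mol, that span's farthest reach from its median; the margin is on the shift between the two levels alone, not on how accurate either level is. Worked on this step, -37.9 kcal/mol less 3.1 kcal/mol makes -41.0 kcal/mol; the value computed at ωB97M-V/def2-TZVP is -41.3 kcal/mol; the two values lie 0.3 kcal/mol apart, inside the margin; taken over unchanged, the value at M06-2X/def2-TZVP would lie 3.4 kcal/mol from the one at ωB97M-V/def2-TZVP.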